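The reactant `[CH2:9]=[C:5]([O:1][CH2:7]/[CH:2]=[CH:8]/F)O[Si](C)(C)C` carries two oxygen substituents on C5: a trimethylsilyloxy group and the ring-forming oxygen O1, which is linked through the methylene C7 to an alkene. C5 also bears the terminal methylene C9 through a double bond. The alkene carbon C2 sits next to C7, and its partner C8 bears a fluorine atom. With labels the reactant is written `C[Si](C)(C)O[C:5](=[CH2:9])[O:1][CH2:7]/[CH:2]=[CH:8]/F`, and the product is `C[Si](C)(C)O[C:5]([CH2:9][C@H:8](F)[CH:2]=[CH2:7])=[O:1]`. The drawn structures show what has to happen. C9-C8 forms, and O1-C7 breaks. C5-O1 rises to a double bond, C7-C2 rises to a double bond, C9-C5 drops to a single bond, and C2-C8 drops to a single bond. The six reacting atoms make up a ring of six atoms at the transition state, and the shape treated here is the boat.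

From the structures alone a forecaster worked toward four guesses. The forecaster reasoned that the boat shape should cost several units of energy beyond what a chair would ask. It reasoned that the silyloxy group on C5 would make C9 richer in electrons and would weaken the allylic carbon-oxygen bond. The forecaster thought that the fluorine on C8 would withdraw electrons through its single bond and would donate them into the alkene, so that its net effect on the barrier should be small. The forecaster argued that the oxygen would support an ionic share in the transition state, so that bond breaking should run ahead of bond making. The forecaster judged the rearrangement to be strongly exothermic, since a carbon-carbon bond and a carbonyl group would replace a carbon-oxygen single bond and a carbon-carbon double bond, and it inferred an early transition state from that. The forecaster pictured a single transition state, with an unequal pace of the two bonds that would leave no intermediate on the way.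

Two conventions are needed for what comes next. For the energies, energies are given in electronic energy at B3LYP-D3(BJ)/def2-SVP in the gas phase, unless something else is named, and a barrier is counted from the minimum at the reactant end of the path. For the bonds, by bond order is meant the Wiberg bond order in the IAO basis.

The place to look on the way up is the top of the path, where the two ends of the six-atom ring can be compared: at 35% of the stretch of the path in which the bonds change the electronic energy at B3LYP-D3(BJ)/def2-SVP in the gas phase is 20.7 kcal/mol above the minimum at the reactant end of the path, with C9-C8 at 2.50 Å (bond order 0.24), O1-C7 at 1.90 Å (0.44). The height of this point is the path's own barrier, a 20.7 kcal/mol barrier in electronic energy above the minimum at the reactant end of the path at B3LYP-D3(BJ)/def2-SVP in the gas phase. On the same geometries a second functional with a triple-zeta basis yields a 25.9 kcal/mol barrier in electronic energy above the minimum at the reactant end of the path at ωB97M-V/def2-TZVP//B3LYP-D3(BJ)/def2-SVP in the gas phase. On the height of the climb, the blind forecast of 26.0 kcal/mol for the barrier in electronic energy above the minimum at the reactant end of the path at B3LYP-D3(BJ)/def2-SVP in the gas phase lies 5.3 kcal/mol over the calculated value. The blind forecast that the transition state would be early holds: judged by how far the bond changes have come, the transition state is early. As to the sequence of the two bonds, the forecast that O1-C7 would change before C9-C8 along the path holds: along the path O1-C7 changes before C9-C8.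

What remains is the product end, where the question is how the new carbon-carbon contact and the old carbon-oxygen contact stand: at 98% of the stretch of the path in which the bonds change the electronic energy at B3LYP-D3(BJ)/def2-SVP in the gas phase is 15.0 kcal/mol below the minimum at the reactant end of the path, with C9-C8 at 1.70 Å (bond order 0.89), O1-C7 at 2.45 Å (0.03). Regarding the course of the path between its two ends, the blind forecast that the path would run in one stage holds: the path has a single stage.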